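Which bonds change in the step `C[Si](C)(C)C[C@@H:3]1[CH:9]=[CH:5][CH2:7]1>>C[Si](C)(C)C/[CH:3]=[CH:9]\[CH:5]=[CH2:7]`, and what barrier does that step carry?

The reactant `C[Si](C)(C)C[C@@H:3]1[CH:9]=[CH:5][CH2:7]1` has its one substituent on C3: a trimethylsilylmethyl group, joined to C3 through an unlabelled methylene carbon, which places silicon one atom away from the ring. C3 also bears one hydrogen and is a stereocentre. Its two ring neighbours are C9 and C7. C7 is a methylene carbon with two hydrogens, while C9 and C5 bear one hydrogen each and are joined by the double bond of the ring. The molecule is neutral, and C3, C9, C5 and C7 make up a four-membered ring of carbon atoms. As drawn, from left to right, this step is an electrocyclic ring opening of a cyclobutene.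

The bond that is lost is the ring single bond between the substituted carbon and the methylene carbon: C3-C7 breaks. Each of the three remaining ring bonds changes its order as drawn: C3-C9 rises to a double bond, C5-C7 rises to a double bond, and C9-C5 drops to a single bond. The bonds from silicon to its three methyl groups and to the methylene carbon stand alike on both sides, and no hydrogen moves between atoms. What is new in `[CH2:7]=[CH:5]/[CH:9]=[CH:3]\C[Si](C)(C)C` is an open chain of four carbons, C3, C9, C5 and C7, with two double bonds. C3 now bears one hydrogen and the trimethylsilylmethyl group, and its stereocentre is gone, while C7 is a terminal methylene end. As drawn, the trimethylsilylmethyl group and the vinyl arm on C9 stand cis across the C3-C9 double bond.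

Geometries from B3LYP-D3(BJ)/def2-SVP; on them electronic energies in the gas phase, barriers from the reactant at its lowest located minimum. The barrier of this step: 38.5 kcal/mol at B3LYP-D3(BJ)/def2-SVP; 36.6 kcal/mol at B3LYP-D3(BJ)/def2-TZVP; the move, -1.9 kcal/mol. Its class, 208 steps computed alike, has a median of -2.1 kcal/mol for that change, with eight of ten from -2.4 kcal/mol to -1.6 kcal/mol: this step lies inside that span. The barrier at B3LYP-D3(BJ)/def2-SVP with the class's median added came within 0.5 kcal/mol of the barrier at B3LYP-D3(BJ)/def2-TZVP in eight of ten or more of these steps: allow for as much on a next step of the class. For this step too the sum came within the allowance: 36.4 kcal/mol, 0.2 kcal/mol from its barrier at B3LYP-D3(BJ)/def2-TZVP.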